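The reaction as drawn is `FC(F)[C:8]#[N+:5][S-:1].CO/[CH:2]=[CH:6]/C=O>>CO[C@@H:2]1[S:1][N:5]=[C:8](C(F)F)[C@H:6]1C=O`, and its structures place a group on or next to each reacting carbon. In the nitrile sulfide `FC(F)[C:8]#[N+:5][S-:1]`, C8 carries a difluoromethyl group, whose carbon holds two fluorine atoms and one hydrogen, and C8 is joined to N5 by a triple bond. N5 bears the formal positive charge. S1 is bonded to N5 and bears the formal negative charge. In the alkene `CO/[CH:2]=[CH:6]/C=O`, C2 and C6 are joined by a double bond, and each of them holds one hydrogen and one further group. On C2 that group is a methoxy group, attached through its oxygen; on C6 it is a formyl group, attached through its carbonyl carbon. As drawn, from left to right, this step is a 1,3-dipolar cycloaddition of a nitrile sulfide to an alkene.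

The reacting atoms are three from the nitrile sulfide, namely C8, N5 and S1, and two from the alkene, namely C2 and C6. Two bonds form. C8-C6 joins the carbon that carries the difluoromethyl group to the carbon that carries the formyl group. S1-C2 joins the sulfur to the carbon that carries the methoxy group. No bond breaks outright in the drawn structures. C8-N5 goes from a triple bond to a double bond, and C6-C2 drops to a single bond. The formal charges on N5 and S1 are gone in the product `CO[C@@H]1SN=C(C(F)F)[C@H]1C=O`, which is drawn as a neutral molecule.

That product contains a five-membered ring of S1, N5, C8, C6 and C2, closed by the two new bonds. The nitrogen stays bonded to the sulfur, and the ring holds one double bond, between C8 and N5. The difluoromethyl, methoxy and formyl groups remain attached as they were in the partners, all outside the ring. The formyl group stands on C6, the ring carbon between C8 and C2. The methoxy group stands on C2, the ring carbon bonded to S1. C2 and C6 each carry one hydrogen and are drawn as stereocentres in the product.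

A bond's progress is the share made of its change in Wiberg bond order from end to end of the path; the energies, electronic, in the gas phase, at B3LYP-D3(BJ)/def2-SVP, count from the complex of the two partners. The step has a barrier of 10.1 kcal/mol and a reaction energy of -28.7 kcal/mol. The saddle point in numbers: C8-C6 2.14 Å (bond order 0.31) and S1-C2 2.86 Å (bond order 0.24). There the two forming bonds have come 28% of their way on the mean; in its class, 410 steps computed alike, the median is 27% and eight of ten lie between 22% and 32%: this step lies inside that span. Up to a reaction energy of -33.6 kcal/mol, their median, these steps make up the more downhill half, with saddle points at a median of 26%; the other half at 29%: in this class the bonds have come less far at the saddle points of the more downhill steps; this step is of the less downhill half. From class to class: of the 87 classes computed alike, the third whose median reaction energies are the most downhill (-107.9 kcal/mol to -31.5 kcal/mol) has its classes' saddle points at a median of 27%, the middle third 39%, the third at the uphill end (-9.5 kcal/mol to +39.7 kcal/mol) 51%; this step's class, at -33.6 kcal/mol, is of the first third; for related steps textbooks know this direction, the more downhill the earlier the saddle point, as the Hammond postulate. A next step of this step's class has 5 points to allow for around the class's median: eight of ten or more of its steps keep within that; less far the more downhill that next step is. B3LYP-D3(BJ)/def2-SVP puts this step's reaction energy too high: on the same geometries ωB97M-V/def2-TZVP gives -41.0 kcal/mol. At ωB97M-V/def2-TZVP the median reaction energy for this step's class would be about -44 kcal/mol in place of -33.6 kcal/mol.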